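`C/[N:8]=[C:1](C)\[C:2](O)=[CH:6]\N`

Let us start with the ring in which the bonds change: N8, C1, C2 and C6, four atoms at the saddle point. We draw the reactant, `C/[N:8]=[C:1](C)\[C:2](O)=[CH:6]\N`. N8 carries a methyl group and is doubly bonded to C1, which bears another methyl group. C1 is singly bonded to C2, the carbon with the hydroxyl group, and C2 is doubly bonded to C6, which holds the amino group and one hydrogen. So we have a chain of four atoms with a double bond at each end.

Now the product, `C[N:8]1[C:1](C)=[C:2](O)[CH:6]1N`. The ends of the chain have met: C6-N8 forms, the only new bond of the step, and nothing breaks. Inside the chain the double bonds trade places. C1-N8 drops to a single bond, C2-C1 rises to a double bond, and C2-C6 drops to a single bond. The product is a four-membered ring holding one nitrogen and one double bond, with the amino group on the saturated carbon next to the nitrogen.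

The saddle point and the minima on both sides of it were optimised at B3LYP-D3(BJ)/def2-SVP; the other two levels are single points on those geometries. What do we want to know? How high is the barrier at the level of the geometries? What do the other two levels give for it? And what does the ring closure cost or return between the two minima?

We need a convention before any energy goes on the board: what follows is electronic energy at B3LYP-D3(BJ)/def2-SVP in the gas phase wherever nothing else is named, with each barrier counted from the minimum at the reactant end of the path.

For the barriers, the calculations tell us that the barrier in electronic energy above the minimum at the reactant end of the path in the gas phase, always with the saddle point and the minima on both sides as optimised at B3LYP-D3(BJ)/def2-SVP, comes to 42.7 kcal/mol at B3LYP-D3(BJ)/def2-SVP, 45.9 kcal/mol at M06-2X/def2-TZVP and 44.9 kcal/mol at ωB97M-V/def2-TZVP.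

Next the reaction energies. At the level of the geometries we write an 18.2 kcal/mol reaction energy in electronic energy between the minima at the two ends of the path at B3LYP-D3(BJ)/def2-SVP in the gas phase. The second level yields a 16.1 kcal/mol reaction energy in electronic energy between the minima at the two ends of the path at M06-2X/def2-TZVP//B3LYP-D3(BJ)/def2-SVP in the gas phase. From the third comes a 15.7 kcal/mol reaction energy in electronic energy between the minima at the two ends of the path at ωB97M-V/def2-TZVP//B3LYP-D3(BJ)/def2-SVP in the gas phase.

Now the shifts in the barrier, in the same order of levels. Set against B3LYP-D3(BJ)/def2-SVP, M06-2X/def2-TZVP//B3LYP-D3(BJ)/def2-SVP raises the barrier, counted from the minimum at the reactant end of the path, by 3.2 kcal/mol, both in electronic energy in the gas phase. Set against B3LYP-D3(BJ)/def2-SVP, ωB97M-V/def2-TZVP//B3LYP-D3(BJ)/def2-SVP raises the barrier, counted from the minimum at the reactant end of the path, by 2.2 kcal/mol, both in electronic energy in the gas phase.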